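`Cc1ccc([S@H+:4][SiH2-:3])cc1>>Cc1ccc([S:4][SiH3:3])cc1`

`FC(F)(F)c1ccc([S@H+:4][SiH2-:3])cc1>>FC(F)(F)c1ccc([S:4][SiH3:3])cc1`

The pair shown is made of two reactions of a single class: each time, from left to right as drawn, a shift of a hydrogen from sulfur to silicon in the Lewis adduct of a silylene with a single thiol molecule, the second half of the insertion into the S-H bond, computed in the gas phase.

A single group separates the two structures: the methyl member carries a methyl group on the benzene ring where the trifluoromethyl member carries a trifluoromethyl group. On the left-hand side of each reaction stands one molecule, in which S4 is bonded to a ring carbon, to Si3 and to H4. S4 bears a formal positive charge there, and Si3, which also holds two hydrogens, bears a formal negative charge. On the right-hand side stands again one molecule, drawn with no formal charges: S4 is bonded to the ring carbon and to Si3, and Si3 holds three hydrogens, the former H4 among them. In both members the right-hand side has a bond that the left-hand side lacks, Si3-H4, and the S4-H4 bond is gone. The changed group stands on the ring carbon para to the carbon that bears S4, on the left-hand side and on the right-hand side alike. That places it further off from Si3, S4 and H4, with the ring between it and S4.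

One definition serves both members: right-hand side less left-hand side, taken between the reactant and the product, each at its lowest located minimum; neither the kind of energy nor the level changes: each number is an electronic reaction energy at B3LYP-D3(BJ)/def2-SVP; reactants and products keep their gas-phase structures, and the solvent model is applied to these in a single-point calculation; lower means more negative or less positive, and a lower member is named only where the two differ by more than 1.0 kcal/mol. The reaction energies in the gas phase are -45.6 kcal/mol (the methyl member) and -47.5 kcal/mol (the trifluoromethyl member); the two differ by 1.9 kcal/mol, with the trifluoromethyl member the lower. In a conductor-like polarizable continuum model of acetonitrile the methyl member shows a reaction energy of -41.6 kcal/mol, the trifluoromethyl member one of -42.7 kcal/mol, so that the trifluoromethyl member lies 1.1 kcal/mol lower. Subtracting the methyl member's reaction energy from the trifluoromethyl member's gives the energy of a formal exchange: the trifluoromethyl member's reaction forwards, the methyl member's backwards. From the gas phase to the conductor-like model of acetonitrile, +4.0 kcal/mol is the shift of the methyl member's reaction energy and +4.8 kcal/mol that of the trifluoromethyl member's: the difference goes from -1.9 kcal/mol to -1.1 kcal/mol, a change of 0.8 kcal/mol. From 117 reactions of this class 123 pairs were formed and counted: the median shift of a reaction energy is 4.3 kcal/mol in size, the median change of a difference 0.5 kcal/mol; eight in ten differences change by 0.9 kcal/mol or less; a lower member is named in the gas phase in 60 pairs; in the conductor-like model of acetonitrile that member stays lower in 38, gives way in none, and the call is too close in 22; this pair was itself counted for the class. If a further pair from the class is to be judged, the difference in the gas phase serves as the estimate in the conductor-like model of acetonitrile, to within 0.9 kcal/mol eight times out of ten; of the 60 ranked pairs the ranking survives in 38; for a single reaction energy the median shift is 4.3 kcal/mol: at least twice a difference's 0.5 kcal/mol; agreement between the two settings is counted; the accuracy of the continuum model is a separate matter. For this pair the rule is off by 0.8 kcal/mol, a miss within the 0.9 kcal/mol that covers eight pairs in ten; in the gas phase as in the conductor-like model of acetonitrile, the lower reaction energy belongs to the trifluoromethyl member.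

How often such an estimate holds was counted on some computed cases of the class; for further cases it may hold less often.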